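`N#C[C:1]1=[CH:5]CC[CH:4]=[CH:7]1.O=C[CH:2]=[CH2:3]`

One swap: the group on C2 of the alkene is formyl in `C=CC=O` and nitro in `C=C[N+](=O)[O-]`, and the diene `N#CC1=CCCC=C1` stays as it is. Written out for the formyl member, with labels: `N#C[C:1]1=[CH:5]CC[CH:4]=[CH:7]1.O=C[CH:2]=[CH2:3]>>N#C[C:1]1=[CH:7][C@H:4]2CC[C@@H:5]1[C@H:2](C=O)[CH2:3]2`. The nitro member carries the same labels.

Reading the structures: two bonds form, C5-C2 at one end of the diene and C4-C3 at the other. C1-C7 rises to a double bond, while C5-C1, C7-C4 and C2-C3 drop to single bonds. C1 carries the cyano group and stays out of the new sigma framework. The swapped group stands directly on C2, an atom that gains a bond, and C3 is the methylene end.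

Open questions for later me. What does the swap do to the barrier? What happens at each forming bond, the one on the carbon that holds the group and the one at the methylene end? Where does the step end?

The level is ωB97M-V/def2-TZVP//B3LYP-D3(BJ)/def2-SVP in the gas phase and the energies are given in electronic energy, unless something else is named; a barrier is counted from the separated molecules. From the formyl member to the nitro member the barrier in electronic energy above the separated molecules at ωB97M-V/def2-TZVP//B3LYP-D3(BJ)/def2-SVP in the gas phase goes down by 1.2 kcal/mol, from 18.1 kcal/mol to 16.9 kcal/mol.

Now the transition states, where the reacting atoms form a ring of six atoms, exo in both members. Start where the group sits, at C2. The bond to ask about is C5-C2. C5-C2 at the transition state of the formyl member, 2.46 Å, is longer than that bond at the transition state of the nitro member, 2.38 Å. Over at the methylene end, C4-C3 at the transition state of the formyl member, 2.15 Å, is shorter than that bond at the transition state of the nitro member, 2.19 Å. Inside the formyl member, C5-C2 at the transition state of the formyl member, 2.46 Å, is longer than C4-C3, 2.15 Å. Inside the nitro member, C5-C2 at the transition state of the nitro member, 2.38 Å, is longer than C4-C3, 2.19 Å.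

How far have the forming bonds come? The bond orders are of Wiberg's kind, in the IAO basis, at B3LYP-D3(BJ)/def2-SVP. The mean share of their change in bond order that the two forming bonds have made at the transition state of the formyl member, 33%, and that at the transition state of the nitro member, 33%, are about the same, and the transition state is early in both members. How evenly do the two bonds change? The calculation has a synchronicity of 0.80 at the transition state of the formyl member and a synchronicity of 0.85 at the transition state of the nitro member.

Where does the step end? The reaction energy in electronic energy between the separate, relaxed molecules of the two sides at ωB97M-V/def2-TZVP//B3LYP-D3(BJ)/def2-SVP in the gas phase for the formyl member, -38.2 kcal/mol, is higher than that for the nitro member, -42.8 kcal/mol.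

One more pair of barriers, taken on the geometries' own footing: the barrier in electronic energy above the separated molecules at B3LYP-D3(BJ)/def2-SVP in the gas phase for the nitro member, 9.1 kcal/mol, is lower than that for the formyl member, 10.3 kcal/mol.

Does the C5-C2 distance at the transition state go along with the barrier here?

In this pair the lower barrier in electronic energy above the separated molecules at ωB97M-V/def2-TZVP//B3LYP-D3(BJ)/def2-SVP in the gas phase goes with the shorter C5-C2 distance at the transition state.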